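What changes between the labelled atoms in `c1coc(-[c:1]2nc[cH:8][n:2][n:5]2)c1.COCC[C:6]#[CH:3]>>COCC[c:6]1[c:1](-c2ccco2)nc[cH:8][cH:3]1.[N:2]#[N:5]`, and how high is the barrier of this step?

Bonds C1-C6 and C8-C3 have to be made, and bonds C1-N5 and N2-C8 have to be broken. As drawn, from left to right, this step is a Diels-Alder reaction of a triazine or pyridazine with an alkyne in which dinitrogen leaves in the same kinetic step. From the saddle point the path followed at this level leads down to the aromatic ring and dinitrogen and passes the bicyclic adduct's geometry without stopping at a minimum.

One reactant, `c1coc(-[c:1]2nc[cH:8][n:2][n:5]2)c1`, is a six-membered ring of three nitrogen and three carbon atoms. Going round it from C1, one meets an unlabelled nitrogen, an unlabelled carbon with its hydrogen, C8, N2 and N5, and N5 is bonded back to C1. C1 and C8 stand opposite each other in this ring, and N2 and N5 are the two adjacent nitrogen atoms between them. C1 carries a furan ring, attached through the furan carbon next to oxygen; C8 carries one hydrogen. The other reactant, `[CH:3]#[C:6]CCOC`, is a terminal alkyne with the triple bond C6-C3: C3 carries one hydrogen, and C6 carries a methoxyethyl group. The new ring is the pyridine of `COCC[c:6]1[cH:3][cH:8]cn[c:1]1-c1ccco1`, in which C1 bears the furan ring, its neighbour C6 bears the methoxyethyl group, and the adjacent C3 and C8 each bear one hydrogen. N2 and N5 leave the ring as `N#N`.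

Both barriers count from the separated molecules, at B3LYP-D3(BJ)/def2-SVP in the gas phase, with geometries and harmonic frequencies of that level; in this class two molecules meet at the saddle point. A barrier with zero-point energy is the electronic barrier plus the change in the energy that vibrations retain at absolute zero. On this step a correction of +0.8 kcal/mol links the electronic barrier, 19.8 kcal/mol, to the barrier with zero-point energy, 20.6 kcal/mol. Four in five of 296 counted steps of the class show a correction from +0.5 kcal/mol to +1.1 kcal/mol, median +0.8 kcal/mol; this step's correction lies inside that range. The electronic barrier of a further step, raised by 0.8 kcal/mol, estimates the barrier with zero-point energy; the margin, 0.3 kcal/mol, was enough for at least four in five counted steps. Checked on this step itself: 20.6 kcal/mol from the rule, 20.6 kcal/mol from the calculation, a distance of 0.0 kcal/mol, inside the margin.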